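`C/[CH:2]=[CH:9]/[CH:6]=[CH2:5].N#C/[CH:4]=[CH:7]\C#N`

Two carbon-carbon bonds have to be made in this step, and none is broken outright. C5-C4 forms between the unsubstituted end of the diene `C/[CH:2]=[CH:9]/[CH:6]=[CH2:5]` and one alkene carbon of `N#C/[CH:4]=[CH:7]\C#N`. C2-C7 forms between the methyl-bearing end of the diene and the other alkene carbon. Each alkene carbon carries a cyano group. Inside the diene, C5-C6 drops to a single bond, C9-C2 drops to a single bond, and C6-C9 rises to a double bond. In the dinitrile, C4-C7 drops to a single bond. The product `C[C@@H]1C=CC[C@H](C#N)[C@@H]1C#N` is a cyclohexene with the methyl group and the two cyano groups on three neighbouring ring carbons. At the saddle point the reacting atoms form a ring of six atoms, and the approach is endo.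

The saddle point and the minima on both sides were optimised at B3LYP-D3(BJ)/def2-SVP in the gas phase; every other level discussed below is a single point on those structures. Two questions are then open for a reader who meets a barrier for this cycloaddition in a paper. How high is the barrier at the level of the optimisation, and what does each of the other levels make of it? A word on convention is needed beforehand: what follows is electronic energy at B3LYP-D3(BJ)/def2-SVP in the gas phase wherever nothing else is named, with each barrier counted from the separated molecules.

For the level of the optimisation itself, the calculation gives a 10.0 kcal/mol barrier in electronic energy above the separated molecules at B3LYP-D3(BJ)/def2-SVP in the gas phase. Among the single points, one finds a 12.5 kcal/mol barrier in electronic energy above the separated molecules at M06-2X/6-311+G(d,p)//B3LYP-D3(BJ)/def2-SVP in the gas phase. Next in the series stands a 14.5 kcal/mol barrier in electronic energy above the separated molecules at M06-2X/def2-TZVP//B3LYP-D3(BJ)/def2-SVP in the gas phase. The third single point yields a 13.6 kcal/mol barrier in electronic energy above the separated molecules at ωB97X-D/def2-SVP//B3LYP-D3(BJ)/def2-SVP in the gas phase. The fourth returns a 16.7 kcal/mol barrier in electronic energy above the separated molecules at ωB97X-D/def2-TZVP//B3LYP-D3(BJ)/def2-SVP in the gas phase.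

How does each of these values stand against that of the optimisation level? The differences are taken in the same sequence. Set against B3LYP-D3(BJ)/def2-SVP, M06-2X/6-311+G(d,p)//B3LYP-D3(BJ)/def2-SVP raises the barrier, counted from the separated molecules, by 2.5 kcal/mol, both in electronic energy in the gas phase. Set against B3LYP-D3(BJ)/def2-SVP, M06-2X/def2-TZVP//B3LYP-D3(BJ)/def2-SVP raises the barrier, counted from the separated molecules, by 4.5 kcal/mol, both in electronic energy in the gas phase. Set against B3LYP-D3(BJ)/def2-SVP, ωB97X-D/def2-SVP//B3LYP-D3(BJ)/def2-SVP raises the barrier, counted from the separated molecules, by 3.6 kcal/mol, both in electronic energy in the gas phase. Set against B3LYP-D3(BJ)/def2-SVP, ωB97X-D/def2-TZVP//B3LYP-D3(BJ)/def2-SVP raises the barrier, counted from the separated molecules, by 6.7 kcal/mol, both in electronic energy in the gas phase.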